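Let us start with what sits where. In the reactant `C=[C:9](O)[CH:1](O)[C:5](N)=[O:3]` the carbon C1 carries a hydroxyl group and one hydrogen, and it is joined on one side to C9 and on the other to C5. C9 bears a hydroxyl group of its own and a terminal methylene through a double bond. C5 is the amide carbon, with the amino group on it and a double bond to O3. The product is `C=[C:9](O)[O:3]/[C:5](N)=[CH:1]/O`. Reading one drawing against the other, we see that C1-C9 breaks and C9-O3 forms, so the whole group on C9 moves from carbon to oxygen. Along with this, C1-C5 rises to a double bond and C5-O3 drops to a single bond. The reacting atoms C9, C1, C5 and O3 make a ring of four atoms at the transition state.

What would one say from the drawings alone? The forecaster reasoned that such a shift of a carbon group over three atoms should have no easy route, so the barrier was expected to be large. It thought that the fragment left on the C1 side should hold the bond's electrons over C5 and O3, with help expected from the hydroxyl group and the nitrogen. The forecaster pictured the leaving C9 as cation-like and supported by its own hydroxyl group and the methylene. The forecaster inferred that C1-C9 would change before C9-O3, and that the path would run in two stages. The transition state should be central, the forecaster argued, since the product was thought to offer no great pull.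

Now we walk the path. Two conventions for the board: by bond order is meant the Wiberg bond order in the IAO basis, and energies are given in electronic energy at B3LYP-D3(BJ)/def2-SVP in the gas phase, unless something else is named, and a barrier is counted from the minimum at the reactant end of the path.

We look at the four-atom ring near the start of the stretch, at the gap between C9 and O3 and at the bond that still ties C9 to C1: 4% into the stretch of the path in which the bonds change, the electronic energy at B3LYP-D3(BJ)/def2-SVP in the gas phase stands at 36.0 kcal/mol above the minimum at the reactant end of the path; C9-O3 is 2.15 Å long (bond order 0.05), C1-C9 is 1.66 Å long (0.90).

Next we ask how high the top is. For the climb the calculation gives a barrier in electronic energy above the minimum at the reactant end of the path at B3LYP-D3(BJ)/def2-SVP in the gas phase that comes to 83.3 kcal/mol. Beside it we write a barrier in electronic energy above the minimum at the reactant end of the path at ωB97M-V/def2-TZVP//B3LYP-D3(BJ)/def2-SVP in the gas phase that comes to 82.8 kcal/mol. On the height, the blind forecast of 42.0 kcal/mol for the barrier in electronic energy above the minimum at the reactant end of the path at B3LYP-D3(BJ)/def2-SVP in the gas phase was 41.3 kcal/mol too low.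

Where along the stretch is that top? The transition state lies at 56% of the stretch of the path in which the bonds change. Concerning its position: the blind forecast that the transition state would be central holds: judged by how far the bond changes have come, the transition state is central.

Past the top we keep our eyes on the same two contacts of C9, one to oxygen and one to carbon: 74% into the stretch of the path in which the bonds change, the electronic energy at B3LYP-D3(BJ)/def2-SVP in the gas phase stands at 76.5 kcal/mol above the minimum at the reactant end of the path; C9-O3 is 1.48 Å long (bond order 0.84), C1-C9 is 2.13 Å long (0.21).

That leaves the sequence of the two bonds. In the calculation C9-O3 reaches half of its change at 49% of the stretch of the path in which the bonds change, and C1-C9 reaches half of its change at 54% of that stretch. The blind forecast that C1-C9 would change before C9-O3 along the path stays open: the calculation does not settle it. As to the shape of the path as a whole, the forecast that the path would run in two stages does not hold: the path has a single stage.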